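`COC[C@@H:9]1[CH:5]=[C:1](C)[O:6]1`

O6-C9 is the one bond to break, and no new pair of atoms is joined, in `COC[C@@H:9]1[CH:5]=[C:1](C)[O:6]1>>COC/[CH:9]=[CH:5]\[C:1](C)=[O:6]`. The step drawn here, read from left to right, is a four-electron ring opening of a 2H-oxete. The reactant `COC[C@@H:9]1[CH:5]=[C:1](C)[O:6]1` holds a four-membered ring of O6, C1, C5 and C9, with a double bond between C1 and C5. C1, bonded to O6, carries a methyl group; C5 carries one hydrogen; C9, the stereocentre of the ring, carries one hydrogen and a methoxymethyl group. With O6-C9 broken, the ring is gone. C1-C5 drops to a single bond, C5-C9 rises to a double bond, and O6-C1 rises to a double bond. The product `COC/[CH:9]=[CH:5]\[C:1](C)=[O:6]` is an open-chain unsaturated ketone: C1 now bears a carbonyl oxygen, O6, and C9 is an alkene carbon, with the methoxymethyl group on C9 drawn cis to the acetyl group on C5. The two barriers are taken from the reactant at its lowest located minimum; one level serves throughout, B3LYP-D3(BJ)/def2-SVP, for geometries and harmonic frequencies too; free energies are for an ideal gas at 1 atm, 298.15 K; in this class one molecule passes through the saddle point. Three terms lead from the electronic barrier to the free energy of activation: zero-point energy, thermal enthalpy, and minus the temperature times the entropy, each as a change. This step's barrier: 27.6 kcal/mol in electronic energy, 26.0 kcal/mol in free energy; the correction is -1.6 kcal/mol. The class is counted over 251 steps: their median correction is -1.9 kcal/mol, and four in five of them fall between -2.6 kcal/mol and -1.0 kcal/mol; the step told here lies inside that range. Taking 1.9 kcal/mol off the electronic barrier of each of these steps gave the one in free energy to within 0.9 kcal/mol in at least four cases in five: the margin to keep. The rule's answer for this step is 25.7 kcal/mol, the calculated barrier 26.0 kcal/mol; they part by 0.3 kcal/mol: inside the margin.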